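Question: for the addition of the aryl azide `[N-]=[N+]=Nc1ccc(C(F)(F)F)cc1` to one double bond of `C=CCC=C`, how high is the barrier, and what does each level of theory make of it when the geometries are kept?

Answer. Begin with the groups on the reacting atoms, as in `FC(F)(F)c1ccc([N:1]=[N+:7]=[N-:9])cc1.C=CC[CH:4]=[CH2:6]>>C=CC[C@@H:4]1[N:1](c2ccc(C(F)(F)F)cc2)[N:7]=[N:9][CH2:6]1`. N1 is the azide nitrogen attached to the benzene ring, and that ring carries a trifluoromethyl group opposite to N1. N7 is the central nitrogen with the formal positive charge, and N9 is the terminal nitrogen with the formal negative charge. In the other molecule, C4 is the inner carbon of one double bond and is attached to the methylene group that links the two vinyl units. C6 is the terminal methylene end of the same double bond. The second double bond lies beyond the linking methylene group and takes no part.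

Two bonds form: N1-C4 is a new bond and N9-C6 is a new bond. C4-C6 drops to a single bond, and N1-N7 drops to a single bond. The formal charges on N7 and N9 are gone in the product `C=CC[C@H:4]1[CH2:6][N:9]=[N:7][N:1]1c1ccc(C(F)(F)F)cc1`, a five-membered ring with the aryl group on nitrogen and the allyl group on the neighbouring carbon. At the saddle point the reacting atoms form a ring of five atoms: N1, N7, N9, C6 and C4.

The saddle point and the minima on both sides were optimised at B3LYP-D3(BJ)/def2-SVP; each further level is a single point on those geometries. What is open is this: how high is the barrier at the geometry's own level, what do the other three levels give, and which way does each differ?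

The convention comes first: barriers are counted from the separated molecules; unless something else is named they are given in electronic energy, in the gas phase, at B3LYP-D3(BJ)/def2-SVP. With the levels taken by name, on the geometries optimised at B3LYP-D3(BJ)/def2-SVP, the saddle point's and those of the minima on both sides, the barrier in electronic energy above the separated molecules in the gas phase comes to 10.7 kcal/mol at B3LYP-D3(BJ)/def2-SVP, 21.0 kcal/mol at B3LYP/def2-SVP, 17.3 kcal/mol at ωB97M-V/def2-TZVP and 14.7 kcal/mol at ωB97X-D/def2-SVP.

The reaction energies belong in a paragraph of their own. The geometry's own level yields a -30.8 kcal/mol reaction energy in electronic energy between the separate, relaxed molecules of the two sides at B3LYP-D3(BJ)/def2-SVP in the gas phase. Then comes a -22.1 kcal/mol reaction energy in electronic energy between the separate, relaxed molecules of the two sides at B3LYP/def2-SVP//B3LYP-D3(BJ)/def2-SVP in the gas phase. Next stands a -32.9 kcal/mol reaction energy in electronic energy between the separate, relaxed molecules of the two sides at ωB97M-V/def2-TZVP//B3LYP-D3(BJ)/def2-SVP in the gas phase. The remaining value is a -37.8 kcal/mol reaction energy in electronic energy between the separate, relaxed molecules of the two sides at ωB97X-D/def2-SVP//B3LYP-D3(BJ)/def2-SVP in the gas phase.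

Now the shifts of the barrier, in the same order of levels. Set against B3LYP-D3(BJ)/def2-SVP, B3LYP/def2-SVP//B3LYP-D3(BJ)/def2-SVP raises the barrier, counted from the separated molecules, by 10.3 kcal/mol, both in electronic energy in the gas phase. Set against B3LYP-D3(BJ)/def2-SVP, ωB97M-V/def2-TZVP//B3LYP-D3(BJ)/def2-SVP raises the barrier, counted from the separated molecules, by 6.6 kcal/mol, both in electronic energy in the gas phase. Set against B3LYP-D3(BJ)/def2-SVP, ωB97X-D/def2-SVP//B3LYP-D3(BJ)/def2-SVP raises the barrier, counted from the separated molecules, by 4.0 kcal/mol, both in electronic energy in the gas phase.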